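Question: for the cycloaddition `Cl[c:6]1o[cH:8][cH:7][cH:4]1.CO/[CH:1]=[CH:2]/C=O>>CO[C@H:1]1[C@@H:8]2O[C@@:6](Cl)([CH:4]=[CH:7]2)[C@@H:2]1C=O`, taken along its exo path with the aldehyde s-cis, how high is the barrier, how long are the two forming bonds at the saddle point, and where on the path does that saddle point lie?

The forecaster could see the drawn structures, the list of bonds that change, the level and the medium. It could see no energy, no length and no bond order from the calculation. To fix the names, partner A is `Cl[c:6]1[cH:4][cH:7][cH:8]o1`, which bears C4, C6, C7 and C8, and partner B is `CO/[CH:1]=[CH:2]/C=O`, which bears C1 and C2. As drawn, C6 carries the chlorine and C8 carries a hydrogen, and both are joined to the ring oxygen of a five-membered ring. C1 carries the methoxy group and C2 carries the aldehyde group. C6-C2 forms and C8-C1 forms, and the reacting atoms make a ring of six atoms at the saddle point.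

The forecaster reasoned that the methoxy group pushes electron density through the alkene toward the aldehyde, so that C1 should be the electrophilic end. It reasoned that the chlorine pulls density from C6, so that C8 should be the nucleophilic terminus of the ring. From this pairing it expected the contact of C8 with C1 to be the tighter of the two, and it expected the contact of C6 with C2 to stay longer. For the barrier, the forecaster argued that the five-membered ring would give up its cyclic stabilisation. It thought that the methoxy group would blunt the alkene, and it expected the meeting of two molecules to carry an entropy cost. The forecaster judged that the reaction would be only moderately favourable, so that the saddle point should lie about midway along the path.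

Now the geometry of the optimised saddle point. On the chlorine-bearing side it has C6-C2 measuring 2.39 Å at the transition state, and the forecast of 2.55 Å for C6-C2 came out 0.16 Å too long. On the other side it has C8-C1 measuring 1.83 Å. For this bond, the forecast of 2.15 Å for C8-C1 came out 0.32 Å too long. At the far end of the path the calculation finds C6-C2 measuring 1.57 Å at the product end of the path and C8-C1 measuring 1.58 Å.

The position of the saddle point is read from bond orders; charges are IAO charges and bond orders are Wiberg bond orders in the IAO basis, at B3LYP-D3(BJ)/def2-SVP. By that count C6-C2 has covered 31% of the way to its product bond order at the transition state, while C8-C1 has covered 65% of the way to its product bond order. On average the two forming bonds stand at 48% of their change in bond order. As to where this puts the saddle point, the blind forecast that the transition state would be central holds: the saddle point is central. The partners also exchange charge there: partner A has given up 0.18 e of charge at the transition state.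

The energy remains, and its convention comes with it: what follows is free energy (low modes after Grimme, 1 M) at PBE0-D3(BJ)/def2-TZVP on geometries from B3LYP-D3(BJ)/def2-SVP in the gas phase wherever nothing else is named, with each barrier counted from the separated molecules. Across the whole step the calculation gives an 8.6 kcal/mol reaction energy in free energy (low modes after Grimme, 1 M) between the separate, relaxed molecules of the two sides at PBE0-D3(BJ)/def2-TZVP//B3LYP-D3(BJ)/def2-SVP in the gas phase. The climb to the saddle point appears as a barrier in free energy (low modes after Grimme, 1 M) above the separated molecules at PBE0-D3(BJ)/def2-TZVP//B3LYP-D3(BJ)/def2-SVP in the gas phase that comes to 37.6 kcal/mol. The blind forecast of 33.0 kcal/mol for the barrier in free energy (low modes after Grimme, 1 M) above the separated molecules at PBE0-D3(BJ)/def2-TZVP//B3LYP-D3(BJ)/def2-SVP in the gas phase came out 4.6 kcal/mol too low.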